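Two alkynes meet the same molecule, `C/[N+:9]([CH2-:6])=[CH:8]/[C:1](C)=O`, whose chain C6, N9, C8 carries a bare methylene end at C6, a methyl group on N9 and an acetyl group on C8. The alkynes are `OC[C:7]#[CH:2]` and `c1ccc([C:7]#[CH:2])nc1`. Each has a hydrogen on C2, and they differ only in the group on C7: hydroxymethyl in one member, 2-pyridyl in the other.

For the first member the step is drawn as `C/[N+:9]([CH2-:6])=[CH:8]/[C:1](C)=O.OC[C:7]#[CH:2]>>C[N:9]1[CH2:6][CH:2]=[C:7](CO)[C@@H:8]1[C:1](C)=O`. C8-C7 and C6-C2 form, a ring closes through N9, the double bond N9-C8 becomes a single bond, and the triple bond C7-C2 becomes a double bond. The changed group sits on C7, an atom that gains a bond.

The forecaster reasoned that the occupied orbital of the shared molecule would feed the empty orbital of the alkyne. It concluded that the alkyne better able to accept charge would react faster. It reasoned that the 2-pyridyl ring would pull electron density through conjugation with the triple bond. It thought the hydroxymethyl group would give only weak inductive withdrawal. The forecaster expected the 2-pyridyl member to have the lower barrier and guessed the size of the gap.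

The setting, unless another is named: electronic energy, ωB97M-V/def2-TZVP//B3LYP-D3(BJ)/def2-SVP, the gas phase; a barrier is measured from the separated molecules. On the order of the two barriers, the blind forecast that the 2-pyridyl member would have the lower barrier holds: the barrier in electronic energy above the separated molecules at ωB97M-V/def2-TZVP//B3LYP-D3(BJ)/def2-SVP in the gas phase for the 2-pyridyl member, 2.3 kcal/mol, is lower than that for the hydroxymethyl member, 4.5 kcal/mol. Size of the gap next: the blind forecast of 4.0 kcal/mol for the gap by which the 2-pyridyl member would lie below the other, both barriers taken in electronic energy above the separated molecules at ωB97M-V/def2-TZVP//B3LYP-D3(BJ)/def2-SVP in the gas phase, came out 1.8 kcal/mol too large, which counts as a hit.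

The barrier in electronic energy above the separated molecules at ωB97M-V/def2-TZVP//B3LYP-D3(BJ)/def2-SVP in the gas phase of the 2-pyridyl member lies 2.2 kcal/mol below that of the hydroxymethyl member.

What does each transition state look like? Here by bond order is meant the Wiberg bond order in the IAO basis, by charge the IAO charge, at B3LYP-D3(BJ)/def2-SVP. Begin with the overall progress of the two forming bonds and the charges on C8 and C6, the two atoms of the shared molecule that gain bonds. The two members are about the same in the mean share of their change in bond order that the two forming bonds have made, the charge on C8 and the charge on C6, all at the transition state. The transition state is early in both members.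

The changed group stands on C7. The next bond to ask about is C8-C7, set beside C6-C2. C6-C2 is further along than C8-C7 at the transition state of the 2-pyridyl member.

How evenly do the two bonds form in each member? The synchronicity at the transition state of the hydroxymethyl member, 0.76, is larger than that at the transition state of the 2-pyridyl member, 0.58.

What charge sits on the two alkyne carbons, C7 with the changed group and C2 with its hydrogen? The charge on C7 at the transition state of the 2-pyridyl member, -0.04 e, is more positive than that at the transition state of the hydroxymethyl member, -0.07 e, and the charge on C2 at the transition state of the 2-pyridyl member, -0.22 e, is more positive than that at the transition state of the hydroxymethyl member, -0.25 e.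

Where does the step end for each member? The reaction energy in electronic energy between the separate, relaxed molecules of the two sides at ωB97M-V/def2-TZVP//B3LYP-D3(BJ)/def2-SVP in the gas phase for the hydroxymethyl member, -75.7 kcal/mol, and that for the 2-pyridyl member, -75.2 kcal/mol, are about the same.

The last question is what the barriers come to at the level of the geometries. The barrier in electronic energy above the separated molecules at B3LYP-D3(BJ)/def2-SVP in the gas phase for the hydroxymethyl member, 1.0 kcal/mol, is higher than that for the 2-pyridyl member, -2.9 kcal/mol.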